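A: Start with what stands on the ring in `Cl[C:1]1=[CH:8][C@H:9]([SiH3:5])[CH:2]=[CH:4]1>>Cl[C:1]1=[CH:4][C@@H:2]([SiH3:5])[CH:9]=[CH:8]1`: chlorine sits on C1, and a silyl group and a hydrogen share C9.

B: Which atoms are the neighbours of C9?

A: C8 and C2, each a ring carbon with one hydrogen. C8 is double-bonded to C1, the carbon with the chlorine, and C2 is double-bonded to C4. A single bond joins C1 and C4, and that closes the ring.

B: So the ring has five carbons, two double bonds and one saturated carbon.

A: Yes, and C9 is that saturated carbon, with the silicon Si5 attached to it.

B: Where is the silyl group on the right-hand side?

A: On C2, the neighbour of C9 that carries no chlorine on its double-bond partner. C2 is now the saturated carbon, with a hydrogen and the silyl group. C9 and C8 now form a double bond, and so do C1 and C4.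

B: Is the product a new compound?

A: Set `[SiH3:5][C@@H:9]1[CH:2]=[CH:4][C:1](Cl)=[CH:8]1` beside `[SiH3:5][C@H:2]1[CH:9]=[CH:8][C:1](Cl)=[CH:4]1`. In the reactant C8 stands between C9 and C1, and in the product C4 stands between C2 and C1. The chirality mark at the silicon-bearing carbon is the opposite one, so the two structures are mirror images.

B: One silicon-carbon bond is exchanged for another, then, and both double bonds change place around the ring.

A: No structure was relaxed in a solvent: each number there rests on single points at the gas-phase geometries and is set against the gas phase; energies are electronic, at B3LYP-D3(BJ)/def2-SVP, the barrier counted from the minimum at the reactant end of the path; 0.5 kcal/mol or less counts as about the same.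

B: Si5 is the atom that changes its carbon partner, from C9 to C2.

A: The calculation finds a barrier of 14.5 kcal/mol in the gas phase.

B: In the conductor-like model acetonitrile lowers the barrier by 0.5 kcal/mol and toluene lowers it by 0.2 kcal/mol: both count as about the same as in the gas phase.

A: In SMD acetonitrile lowers the barrier by 0.5 kcal/mol and toluene lowers it by 0.2 kcal/mol: both count as about the same as in the gas phase.

B: For each solvent the two continuum models, the conductor-like one and SMD, give barriers within 0.5 kcal/mol of each other.

A: Charges are IAO charges.

B: The labelled atoms are the five ring carbons C1, C2, C4, C8 and C9 and the silicon Si5: Si5-C2 forms, Si5-C9 breaks, C9-C8 rises to a double bond, C4-C1 rises to a double bond, C2-C4 drops to a single bond and C1-C8 drops to a single bond.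

A: The labelled atoms bear about as much charge, whatever its sign, at the transition state as at the reactant end of the path. Take 100 steps computed alike whose labelled atoms bear about as much charge, signs aside, at the transition state: acetonitrile in the conductor-like model lowers the barrier in 48 of them, leaves it about the same in 35 and raises it in 17; this step is among the 35 with about the same barrier; in SMD acetonitrile leaves this step's barrier about the same.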